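`C[C:3](=[O:6])/[CH:9]=[CH:8]\[O:4][CH:5]=O>>C/[C:3]([O:6][CH:5]=O)=[CH:9]/[CH:8]=[O:4]`

`C[C:3](=[O:6])/[CH:9]=[CH:8]\[O:4][C:5](=O)C1OCCO1>>C/[C:3]([O:6][C:5](=O)C1OCCO1)=[CH:9]/[CH:8]=[O:4]`

Read from left to right, both reactions drawn here are of one class: each is a 1,5-shift of an acyl group between the two oxygens of an enol ester of a 1,3-dicarbonyl compound.

The reacting frame is common to the hydrogen member and the 1,3-dioxolan-2-yl member. C3 carries a methyl group and the ketone oxygen O6 and is joined to C9; C9 is double-bonded to C8; C8 carries O4; and O4 is bonded to the acyl carbon C5, which has a carbonyl oxygen of its own. In both reactions O6-C5 forms and O4-C5 breaks, and the acyl group passes from O4 to O6. Along the chain, C3-C9 rises to a double bond, C8-O4 rises to a double bond, O6-C3 drops to a single bond and C9-C8 drops to a single bond. The one group that is changed stands on C5, the atom at which one bond forms and one breaks. In the hydrogen member C5 bears a hydrogen atom and the acyl group is a formyl group. In the 1,3-dioxolan-2-yl member C5 bears the ring group of that name. This ring has five atoms, two of them oxygens, and is attached through the carbon between them. Each product is again an enol ester: O6 carries the acyl group, C3 keeps the methyl group and is double-bonded to C9, and C8 with O4 forms an aldehyde group.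

The barriers are given in electronic energy, in the gas phase; which barrier is the lower is said only for gaps over 1.0 kcal/mol; no structure is optimised anew for either level: the geometries are those of B3LYP-D3(BJ)/def2-SVP; the zero of both barriers is the reactant at its lowest located minimum.

At B3LYP/def2-SVP one finds a barrier of 15.1 kcal/mol for the hydrogen member and of 16.4 kcal/mol for the 1,3-dioxolan-2-yl member: the hydrogen member has the lower barrier, by 1.3 kcal/mol.

The hydrogen member comes to a barrier of 14.5 kcal/mol at B3LYP-D3(BJ)/def2-SVP, the 1,3-dioxolan-2-yl member to one of 16.0 kcal/mol, a gap of 1.5 kcal/mol with the hydrogen member as the lower.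

Set against B3LYP/def2-SVP, B3LYP-D3(BJ)/def2-SVP moves the hydrogen member's barrier by -0.6 kcal/mol and the 1,3-dioxolan-2-yl member's by -0.4 kcal/mol; the 1,3-dioxolan-2-yl member's barrier less the hydrogen member's makes a gap of +1.3 kcal/mol before the change and of +1.5 kcal/mol after, a move of 0.2 kcal/mol.

Over 311 counted pairs, made of 235 reactions of this class, by size, the median move is 0.6 kcal/mol for a barrier and 0.2 kcal/mol for a gap, and eight gaps of ten move by 1.0 kcal/mol or less; the order that is called at B3LYP/def2-SVP, in 179 pairs, stands at B3LYP-D3(BJ)/def2-SVP in 159, is turned round in none and is too close to call in 20; this pair is one of those counted.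

When a further pair of the class is taken up, the gap at B3LYP/def2-SVP carries over to B3LYP-D3(BJ)/def2-SVP as it is, within 1.0 kcal/mol in eight cases of ten; a single barrier is another matter: its median move, 0.6 kcal/mol, is at least twice the gap's, 0.2 kcal/mol; these numbers leave aside how near either level comes to the truth.

With 0.2 kcal/mol, the move of this pair's gap lies within the allowance of 1.0 kcal/mol; the hydrogen member has the lower barrier at B3LYP/def2-SVP and at B3LYP-D3(BJ)/def2-SVP alike: the order holds.

How often such an estimate holds was counted on some computed cases of the class; for further cases it may hold less often.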